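In `C/[CH:4]=[N:1]\O.C=[N:7][C:6](=C)C>>C=[N:7][CH:4](C)[N:1](O)[C:6](=C)C`, which bonds have to change, and what does the barrier of this step come to?

N7-C4 and C6-N1 have to be made, C6-N7 has to be broken, and C4-N1 drops to a single bond. The class of this step gathers steps that start from two molecules, drawn from a public data set and recomputed at one level, in each of which, as here, two carbon-nitrogen bonds form, a carbon-nitrogen bond breaks and a carbon-nitrogen double bond becomes a single bond. The class takes in which changing bonds share an atom and leaves out all else in a structure; in size the members go up to 10 non-hydrogen atoms.

Now take the two molecules in turn. The oxime `C/[CH:4]=[N:1]\O` has a carbon, C4, that carries a methyl group and one hydrogen and is double-bonded to N1, and N1 carries a hydroxyl group. The partner `C=[N:7][C:6](=C)C` is an open chain with two double bonds. N7 is double-bonded to a methylene carbon, and C6 carries a methyl group and a methylene end. C6-N7 is the single bond that joins these two parts of the partner. The reacting atoms are C4, N1, C6 and N7, and at the saddle point they form a ring of four atoms. The product `C=[N:7][CH:4](C)[N:1](O)[C:6](=C)C` has two new bonds: C4 now bears two nitrogen atoms, N1 and N7, and N1 now has three single bonds, to C4, to C6 and to the hydroxyl oxygen.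

Both barriers count from the separated molecules, at B3LYP-D3(BJ)/def2-SVP in the gas phase, with geometries and harmonic frequencies of that level; in this class two molecules meet at the saddle point. The zero-point energy is the vibrational energy left at absolute zero; the saddle point's share less the starting point's is added to the electronic barrier. For this step the calculation gives 56.6 kcal/mol in electronic energy and 57.5 kcal/mol with zero-point energy: its correction is +0.9 kcal/mol. The class is counted over 102 steps: their median correction is +1.2 kcal/mol, and four in five of them fall between +0.1 kcal/mol and +1.9 kcal/mol; the step told here lies inside that range. A margin of 1.1 kcal/mol around the electronic barrier plus 1.2 kcal/mol took in at least four in five of these steps: keep it for a further step. On this step the rule predicts 57.8 kcal/mol, the calculation finds 57.5 kcal/mol, 0.3 kcal/mol away, inside the margin.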